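`C[C:6]#[N+:3][S-:7].CCN(C)[C:1]#[N:2]>>CCN(C)[c:1]1[s:7][n:3][c:6](C)[n:2]1`

`C[C:6]#[N+:3][S-:7].CN(c1ccccc1)[C:1]#[N:2]>>CN(c1ccccc1)[c:1]1[s:7][n:3][c:6](C)[n:2]1`

The two reactions shown share their class: either one, taken from left to right as drawn, is a 1,3-dipolar cycloaddition of a nitrile sulfide to a cyano group.

The ethyl member and the phenyl member start from the same nitrile sulfide: a methyl group sits on C6, C6 is triple-bonded to N3, and N3 carries S7, with a formal plus charge on N3 and a formal minus charge on S7. The partner on the left-hand side of both members has a cyano group, C1 triple-bonded to N2, and C1 is attached to a nitrogen that also bears a methyl group. The right-hand side of both members is a single molecule with a five-membered ring. The ring runs C1, S7, N3, C6, N2 and back to C1. Two bonds form: C6-N2 and S7-C1. No connection between two atoms is gone: C6-N3 and N2-C1 are drawn triple on the left-hand side and stand as ring bonds on the right-hand side, and the formal charges on N3 and S7 are gone. The one change of group is on the nitrogen attached to C1: it bears an ethyl group in the ethyl member and a phenyl group in the phenyl member. On both sides of both members, that group stands one atom away from C1, with this nitrogen between them.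

Reaction energies are ranked with their signs, the more negative being the lower, and not ranked at 1.0 kcal/mol or less apart; only the medium changes; the reaction energies stay electronic and at B3LYP-D3(BJ)/def2-SVP; one definition serves both members: right-hand side less left-hand side, taken between the separate, relaxed molecules of the two sides; reactants and products keep their gas-phase structures, and the solvent model is applied to these in a single-point calculation.

For the reaction energy in the gas phase the calculation returns -61.0 kcal/mol for the ethyl member and -58.1 kcal/mol for the phenyl member; the two differ by 2.9 kcal/mol, with the ethyl member the lower.

In a conductor-like polarizable continuum model of toluene the reaction energy of the ethyl member is -56.8 kcal/mol and that of the phenyl member -54.1 kcal/mol: a difference of 2.7 kcal/mol, and the ethyl member lies lower.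

Subtracting the ethyl member's reaction energy from the phenyl member's gives the energy of a formal exchange: the phenyl member's reaction forwards, the ethyl member's backwards.

As the medium changes, the ethyl member's reaction energy shifts by +4.2 kcal/mol, the phenyl member's by +4.0 kcal/mol; that takes the difference from +2.9 kcal/mol to +2.7 kcal/mol: a change of 0.2 kcal/mol.

The count for this class covers 40 pairs built from 30 reactions: a pair's difference changes by a median of 0.7 kcal/mol, against 2.3 kcal/mol for a reaction energy alone, both as sizes; in eight pairs out of ten the change is 1.6 kcal/mol or less; of 32 pairs with a lower member in the gas phase, that member is still the lower in the conductor-like model of toluene in 30, the other one in none, and the call is too close in 2; this pair is part of that count.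

For a pair of the class that was not counted, estimate the difference in the conductor-like model of toluene by the one in the gas phase; eight times out of ten the two lie within 1.6 kcal/mol; in 30 of the 32 ranked pairs the lower member stays the same; the 0.7 kcal/mol of a difference compares with 2.3 kcal/mol for a reaction energy on its own: at least double; what is measured is the change of medium, not the error of the continuum model.

This pair: a change of 0.2 kcal/mol in the difference, within the 1.6 kcal/mol that covers eight pairs in ten; the ethyl member stays the lower member, in the gas phase and in the conductor-like model of toluene.

How often such an estimate holds was counted on some computed cases of the class; for further cases it may hold less often.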